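Look at the first structure with me: `C/C=[NH+]/[C-](O)O`, or, with labels on the atoms that take part, `C/[CH:9]=[NH+:6]/[C-:2](O)[OH:5]`. What do you see? A methyl group sits on C9, a carbon that carries one hydrogen and is drawn with a double bond to N6. N6 carries a hydrogen and a formal positive charge. Its other neighbour is C2, which holds two hydroxyl groups and a formal negative charge. The three atoms stand in a row, a carbon on each side and the nitrogen in the middle, and the two formal charges sit on neighbouring atoms. The second molecule is dihydrogen, `[H][H]`, labelled `[H][H]`: two atoms and one bond.

What does the opening step change? In step 1 C2-Ha and C9-Hb form and Ha-Hb breaks. Each outer carbon of the three-atom row takes one atom of the small molecule. The result is one molecule, `CCNC(O)O`, with labels `C[CH2:9][NH:6][CH:2](O)[OH:5]`. Read it against the reactants. C9 is now a methylene carbon with Hb on it. C2 now carries Ha beside its two hydroxyl groups. Both formal charges are gone from the drawing, and C9-N6 drops to a single bond. What you hold is a nitrogen with an ethyl group on one side and a dihydroxymethyl group on the other. Has any ring opened or closed? None is drawn on either side; every species so far is an open chain.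

How high is the saddle point between these two pictures? You need to know what kind of number is coming.

A barrier counts from the side before its step, each molecule optimised on its own; all energies are electronic energies, without zero-point or thermal corrections, at B3LYP-D3/TZVP in the gas phase. Bond orders and charges are ours, at B3LYP-D3(BJ)/def2-SVP on the RGD1 data set's geometries; the energies, at B3LYP-D3/TZVP, are the set's own; it tied each saddle point to its reaction by a trained classifier and reports no path followed from any of them at a DFT level.

The computed result is a barrier of 3.7 kcal/mol for step 1. Beside it stands a reaction energy of -70.1 kcal/mol for step 1. And what does the saddle point look like? Its distances are C2-Ha at 1.74 Å and C9-Hb at 1.88 Å and Ha-Hb at 0.87 Å at the saddle point of step 1. A word on terms, which you will need from here on: by bond order is meant the Wiberg bond order in the IAO basis, by charge the IAO charge, at B3LYP-D3(BJ)/def2-SVP on the data set's geometries. In those terms you find C2-Ha with a bond order of 0.26 at the saddle point of step 1, C9-Hb with a bond order of 0.25 and Ha-Hb with a bond order of 0.68. The carbon-nitrogen bond beside them appears as C9-N6 with a bond order of 1.31.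

Now you stand at the joint between the two steps, and the labels need a remark.

Our convention, and no finding, settles which of several like atoms carries a label into the next step; apart from that an atom keeps its label through the whole chain.

Take `C[CH2:9][NH:6][CH:2](O)[OH:5]` as the reactant of the second step. Which atoms take part? C9 of the ethyl group, N6, C2, and O5, the oxygen of one of the two hydroxyl groups on C2. In the drawing C9 is bonded to N6, N6 to C2, and C2 to O5: a row of four atoms. In step 2 C9-O5 forms and C9-N6 and C2-O5 break. At the saddle point the reacting atoms form a ring of four atoms.

What does that give? Two molecules. One is `[H]/N=C/O`, labelled `[H]/[N:6]=[CH:2]/O`; the other is ethanol, `CCO`, labelled `C[CH2:9][OH:5]`. In ethanol C9 is bonded to O5, which has its own hydrogen on both sides of the step, and the ethyl group has no bond to nitrogen. In the nitrogen-containing product C2 holds Ha, one hydroxyl group and N6, and C2-N6 rises to a double bond. N6 has one hydrogen on it, as drawn.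

How high is this saddle point? The calculation finds a barrier of 82.0 kcal/mol for step 2. The two sides differ by a reaction energy of 13.7 kcal/mol for step 2. For the way back there is a reverse barrier of 68.4 kcal/mol for step 2. The ring at the saddle point has C9-O5 at 2.06 Å and C9-N6 at 2.42 Å and C2-O5 at 1.56 Å at the saddle point of step 2. In bond orders it shows C9-O5 with a bond order of 0.38, C9-N6 with a bond order of 0.40 and C2-O5 with a bond order of 0.70. The remaining side of the ring is C2-N6 with a bond order of 1.28.

That was the last side, and you can now look at the two steps laid end to end as a chain of steps.

We have joined these steps, which the data set holds as separate entries: one entry's product is the next entry's reactant, and its energies in the two entries agree within 0.05 kcal/mol. The numbers do not say that a molecule would take this road.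

The first group of numbers is about the two sides that come behind the starting molecules: what stands around the middle one, and where the final one lies. On the middle molecule: the way on from the product of step 1, 82.0 kcal/mol to get over step 2's saddle point, is higher than the way back, 73.9 kcal/mol to get over step 1's. On the final pair of molecules: the end of this chain lies 56.4 kcal/mol below the starting molecules.

The second group is about the saddle points, seen on one scale. Step 2's barrier, 82.0 kcal/mol, is counted from the product of step 1, which lies 70.1 kcal/mol below the starting molecules: so the saddle point of step 2 lies 11.9 kcal/mol above the starting molecules. Which point stands on top? No point of this chain lies higher than the saddle point of step 2, 11.9 kcal/mol above the starting molecules. On the two barriers side by side: step 2 has the largest barrier, 82.0 kcal/mol, which is also the largest rise to any later saddle point: judged by electronic energy, it is the slowest step of this chain.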